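`CC(C)O[C@H:1]([C:7]#[CH:4])[O:2][CH:5]=[CH2:9]`

Let us draw the ring of atoms in which the bonds change: C1, O2, C5, C9, C4 and C7, the six reacting atoms that close up at the saddle point. The starting molecule is `CC(C)O[C@H:1]([C:7]#[CH:4])[O:2][CH:5]=[CH2:9]`. C1 carries the isopropoxy group, the alkyne carbon C7 and the vinyl ether oxygen O2. The vinyl group runs from O2 through C5 to the terminal methylene C9, and the alkyne runs from C7 to its terminal carbon C4.

Now we read the changes off the two drawings. C9-C4 forms. O2-C1 breaks. C5-O2 rises to a double bond, which gives the aldehyde. C1-C7 rises to a double bond. C9-C5 drops to a single bond. C7-C4 goes from triple to double, so C1, C7 and C4 become the allene of `CC(C)O[CH:1]=[C:7]=[CH:4][CH2:9][CH:5]=[O:2]`.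

The step is clear from the structures; its height is what we ask about. How high is the barrier, and what does it come to when other levels are put on the same set of optimised structures? We fix our convention: barriers are counted from the reactant at its lowest located minimum; unless something else is named they are given in electronic energy, in the gas phase, at B3LYP-D3(BJ)/def2-SVP. For the geometry's own level we write down a barrier of 23.1 kcal/mol in electronic energy above the reactant at its lowest located minimum at B3LYP-D3(BJ)/def2-SVP in the gas phase. Across the step it returns a reaction energy of -24.9 kcal/mol in electronic energy between the separate, relaxed molecules of the two sides at B3LYP-D3(BJ)/def2-SVP in the gas phase.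

We keep that name and exchange the basis set. The single points yield a barrier of 21.8 kcal/mol in electronic energy above the reactant at its lowest located minimum at B3LYP-D3(BJ)/6-31G(d)//B3LYP-D3(BJ)/def2-SVP in the gas phase. Set against our starting value, in electronic energy in the gas phase, the change from B3LYP-D3(BJ)/def2-SVP to B3LYP-D3(BJ)/6-31G(d)//B3LYP-D3(BJ)/def2-SVP lowers the barrier, counted from the reactant at its lowest located minimum, by 1.2 kcal/mol.

Next on the board, with the original basis set back in place, comes a barrier of 25.6 kcal/mol in electronic energy above the reactant at its lowest located minimum at PBE0-D3(BJ)/def2-SVP//B3LYP-D3(BJ)/def2-SVP in the gas phase. Here, in electronic energy in the gas phase, the change from B3LYP-D3(BJ)/def2-SVP to PBE0-D3(BJ)/def2-SVP//B3LYP-D3(BJ)/def2-SVP raises the barrier, counted from the reactant at its lowest located minimum, by 2.5 kcal/mol.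

What do the remaining three levels say? One of them has a barrier of 30.0 kcal/mol in electronic energy above the reactant at its lowest located minimum at M06-2X/6-311+G(d,p)//B3LYP-D3(BJ)/def2-SVP in the gas phase. For this level, in electronic energy in the gas phase, the change from B3LYP-D3(BJ)/def2-SVP to M06-2X/6-311+G(d,p)//B3LYP-D3(BJ)/def2-SVP raises the barrier, counted from the reactant at its lowest located minimum, by 6.9 kcal/mol. For the next one, in electronic energy in the gas phase, the change from B3LYP-D3(BJ)/def2-SVP to ωB97X-D/6-311+G(d,p)//B3LYP-D3(BJ)/def2-SVP raises the barrier, counted from the reactant at its lowest located minimum, by 5.5 kcal/mol. And for the one that is left, in electronic energy in the gas phase, the change from B3LYP-D3(BJ)/def2-SVP to ωB97M-V/def2-TZVP//B3LYP-D3(BJ)/def2-SVP raises the barrier, counted from the reactant at its lowest located minimum, by 6.5 kcal/mol.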